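`C=[C:8]=[C:7](C)N.C[O:9][CH3:3]`

Which of the bonds C3-C8, O9-C7 and C3-O9 are made and which are broken in `C=[C:8]=[C:7](C)N.C[O:9][CH3:3]>>C=[C:8]([C@@:7](C)(N)[O:9]C)[CH3:3]`? A carbon-carbon bond forms, a carbon-oxygen bond forms, a carbon-oxygen bond breaks and a carbon-carbon double bond becomes a single bond: this step and the other members of its class, steps that start from two molecules, taken from a public data set and computed anew, share this pattern of bonds. In the steps of one class the same bonds change and the same ones share an atom; the members have at most 10 non-hydrogen atoms.

What are the two molecules? One is an allene: its central carbon C8 is double-bonded to a methylene end on one side and to C7 on the other, and C7 carries a methyl group and an amino group. The other is dimethyl ether, where O9 stands between two methyl carbons, one of which is C3.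

Which atoms change partners? C3-O9 breaks, and the methyl carbon C3 parts from the ether oxygen. C3-C8 forms, joining that methyl carbon to the central allene carbon. O9-C7 forms, joining the oxygen, with its remaining methyl group, to the carbon that carries the amino group. C7-C8 drops to a single bond.

What do the reacting atoms make at the saddle point? There, C3, O9, C7 and C8 form a ring of four atoms.

What is new in the product? C8 now bears a methyl group, and it is an alkene carbon. C7 now bears a methoxy group and has four different groups, drawn as a single stereocentre.

Gas phase, electronic energies, barriers from the separated molecules; the geometries come from B3LYP-D3(BJ)/def2-SVP. This step's barrier reads 81.1 kcal/mol at M06-2X/def2-TZVP and 76.4 kcal/mol at ωB97M-V/def2-TZVP, a move by -4.7 kcal/mol. For that change the class's median is -2.8 kcal/mol over 179 steps computed alike; eight of ten lie between -4.1 kcal/mol and -1.7 kcal/mol; this step lies under the lower end of that span. The barrier at ωB97M-V/def2-TZVP of a next step computed alike is estimated by its barrier at M06-2X/def2-TZVP with the class's median added, give or take 1.3 kcal/mol: of the steps counted, eight of ten or more bear that out. With nothing added this step's barrier at M06-2X/def2-TZVP lies 4.7 kcal/mol from the one at ωB97M-V/def2-TZVP; the class's median brings it to 78.3 kcal/mol, which is 1.9 kcal/mol off: outside the allowance. The 179 steps counted include this step.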